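Take nothing on trust, and begin with what the drawing holds: `CCS[C:8](=O)[O:7]/[C:3](C)=[CH:5]\[C:6](CC)=[O:2]>>CCS[C:8](=O)[O:2]/[C:6](CC)=[CH:5]\[C:3](C)=[O:7]`. C8 carries an ethylthio group and a doubly bonded oxygen, and its third neighbour is O7. O7 sits on C3, which also bears a methyl group and is double bonded to C5. C5 carries one hydrogen and links C3 to C6. C6 bears an ethyl group and the ketone oxygen O2. As drawn, O2-C8 forms and O7-C8 breaks. Along the backbone, C6-C5 rises to a double bond and C3-O7 rises to a double bond, while C5-C3 drops to a single bond and O2-C6 drops to a single bond. The step drawn here, read from left to right, is a 1,5-shift of an acyl group between the two oxygens of an enol ester of a 1,3-dicarbonyl compound.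

What could be wagered from the structures alone? The forecaster reasoned that reactant and product were near mirror images of each other. The forecaster concluded that the step should be almost thermoneutral and that the transition state should sit close to the middle of the path. The forecaster pictured O2 as moderately nucleophilic and C8 as a reasonable electrophile. It argued that C8 could tolerate partial tetrahedral character, so O2-C8 should change before O7-C8. The forecaster expected one concerted stage and no hidden intermediate. The need to push C8 toward tetrahedral geometry was expected to set the height of the barrier.

Each of these claims now needs a number, and energies are given in electronic energy at B3LYP-D3(BJ)/def2-SVP in the gas phase, unless something else is named, and a barrier is counted from the minimum at the reactant end of the path. By bond order is meant the Wiberg bond order in the IAO basis.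

How far from C8 does O2 stand at the start of the stretch, and how firm is O7-C8 there? 3% into the stretch of the path in which the bonds change, the electronic energy at B3LYP-D3(BJ)/def2-SVP in the gas phase stands at 8.7 kcal/mol above the minimum at the reactant end of the path; O2-C8 is 2.33 Å long (bond order 0.07), O7-C8 is 1.39 Å long (0.93).

Where, then, is the transition state? The transition state comes at 51% of the stretch of the path in which the bonds change. The blind forecast that the transition state would be central holds: the two forming and breaking bonds have made 47% of their change in bond order at the transition state, on average: by that measure (under 40% early, over 60% late) it is central; where it lies on the way, in per cent of the stretch, is another measure.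

How high is that saddle? The calculation arrives at an 18.7 kcal/mol barrier in electronic energy above the minimum at the reactant end of the path at ωB97M-V/def2-TZVP//B3LYP-D3(BJ)/def2-SVP in the gas phase. Beside it stands a 17.9 kcal/mol barrier in electronic energy above the minimum at the reactant end of the path at B3LYP-D3(BJ)/def2-SVP in the gas phase. The blind forecast of 27.0 kcal/mol for the barrier in electronic energy above the minimum at the reactant end of the path at B3LYP-D3(BJ)/def2-SVP in the gas phase came out 9.1 kcal/mol too high.

Do O2-C8 and O7-C8 change together, or one after the other? O2-C8 is half changed at 51% of the stretch of the path in which the bonds change, and O7-C8 is half changed at 55% of that stretch. Concerning the sequence, the blind forecast that O2-C8 would change before O7-C8 along the path stays open: the calculation does not settle it.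

And how many stages does the path have? The forecast that the path would run in one stage holds: the path has a single stage.

Now the far side: what hold does O7 keep on C8, and how firmly is O2 attached? 97% into the stretch of the path in which the bonds change, the electronic energy at B3LYP-D3(BJ)/def2-SVP in the gas phase stands at 5.0 kcal/mol above the minimum at the reactant end of the path; O2-C8 is 1.40 Å long (bond order 0.92), O7-C8 is 2.30 Å long (0.06). At 97% of that stretch the path is not yet at its end: the energy there lies 5.3 kcal/mol above the minimum at the product end of the path. The step carries a reaction energy of -0.3 kcal/mol in electronic energy between the minima at the two ends of the path at B3LYP-D3(BJ)/def2-SVP in the gas phase.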